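`[H]/N=[C:5](\C)[CH:9](C)[C:3](N)=[O:8]`

Four atoms form the ring in which the bonds change: C5, C9, C3 and O8. In the reactant `[H]/N=[C:5](\C)[CH:9](C)[C:3](N)=[O:8]` three of its sides are already bonds. C5, the imine carbon with its methyl group, is joined to C9. C9 bears a methyl group and a hydrogen and is joined to C3. C3 is the carbon of the amide group and carries O8 as its carbonyl oxygen. The fourth side, between C5 and O8, is open.

In the product `[H]/N=[C:5](\C)[O:8]/[C:3](N)=[CH:9]\C` the imine carbon sits on oxygen. C5-O8 forms and C9-C5 breaks. C9-C3 rises to a double bond, and C3-O8 drops to a single bond. The imine carbon has moved from the carbon end to the oxygen end of a chain of three atoms, and the nitrogen atoms keep their places.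

What is open? How high does the energy go on the way, where on the path does the transition state lie, and how do the new bond and the breaking bond stand relative to each other there?

Two conventions come in ahead of the numbers. In what follows, by bond order is meant the Wiberg bond order in the IAO basis, by charge the IAO charge. For the energies, barriers are counted from the minimum at the reactant end of the path; unless something else is named they are given in electronic energy, in the gas phase, at B3LYP-D3(BJ)/def2-SVP.

Where do C5 and O8 stand at the reactant end of the stretch, and what holds C5 to C9 there? In the calculation, 1% into the stretch of the path in which the bonds change, the electronic energy at B3LYP-D3(BJ)/def2-SVP in the gas phase stands at 21.7 kcal/mol above the minimum at the reactant end of the path; C5-O8 is 2.16 Å long (bond order 0.06), C9-C5 is 1.60 Å long (0.92).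

Next comes the top of the path. Its position is the thing to ask for, and the transition state comes at 50% of the stretch of the path in which the bonds change. The computed structure at that place is a ring of four reacting atoms, in which both sides at C5 are of interest: 50% into the stretch of the path in which the bonds change, the electronic energy at B3LYP-D3(BJ)/def2-SVP in the gas phase stands at 69.7 kcal/mol above the minimum at the reactant end of the path; C5-O8 is 1.68 Å long (bond order 0.56), C9-C5 is 2.04 Å long (0.45).

How do the two bonds at C5 compare at the top? The computed bond orders say that at the transition state, C5-O8 and C9-C5 are about equally far along. Each bond also has its own mark on the way: C5-O8 reaches half of its change at 47% of the stretch of the path in which the bonds change, and C9-C5 reaches half of its change at 47% of that stretch.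

Does the path have any pause or second act? According to the calculation, the path has a single stage.

How high is the climb? The path's own level yields a 69.7 kcal/mol barrier in electronic energy above the minimum at the reactant end of the path at B3LYP-D3(BJ)/def2-SVP in the gas phase. A single-point energy on the same geometries yields a 70.8 kcal/mol barrier in electronic energy above the minimum at the reactant end of the path at ωB97M-V/def2-TZVP//B3LYP-D3(BJ)/def2-SVP in the gas phase.

What remains is the product end of the stretch. There the things to look at are the distance from C9 to the departed C5, the length of the link from C5 to O8, and the energy that the molecule still holds: 99% into the stretch of the path in which the bonds change, the electronic energy at B3LYP-D3(BJ)/def2-SVP in the gas phase stands at 42.7 kcal/mol above the minimum at the reactant end of the path; C5-O8 is 1.41 Å long (bond order 0.92), C9-C5 is 2.58 Å long (0.03).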